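Start with what sits on the atoms that must react. In `Fc1ccc([C:7]#[N+:2][O-:4])cc1` C7 carries a benzene ring with a fluorine atom opposite the point of attachment, C7 is triply bonded to N2, and N2 carries O4 with its formal negative charge. In `FC(F)(F)[C:5]#[CH:6]` C5 carries the trifluoromethyl group, C6 carries a single hydrogen, and a triple bond joins the two. The three-atom unit has carbon at one end and oxygen at the other, and the alkyne has one end with a substituent and one end with hydrogen. What has to be known first is how these ends can meet.

Two pairings exist. On the substituted carbon at oxygen path, C7-C6 and O4-C5 form, as drawn in `Fc1ccc([C:7]#[N+:2][O-:4])cc1.FC(F)(F)[C:5]#[CH:6]>>Fc1ccc(-[c:7]2[n:2][o:4][c:5](C(F)(F)F)[cH:6]2)cc1`, and the product is `Fc1ccc(-[c:7]2[cH:6][c:5](C(F)(F)F)[o:4][n:2]2)cc1`. On the substituted carbon at carbon path, C7-C5 and O4-C6 form, as drawn in `Fc1ccc([C:7]#[N+:2][O-:4])cc1.FC(F)(F)[C:5]#[CH:6]>>Fc1ccc(-[c:7]2[n:2][o:4][cH:6][c:5]2C(F)(F)F)cc1`, and the product is `Fc1ccc(-[c:7]2[n:2][o:4][cH:6][c:5]2C(F)(F)F)cc1`. Each path makes two new bonds and closes a ring of five atoms. The trifluoromethyl group ends up beside the ring oxygen in the one product and beside the aryl-bearing C7 in the other.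

What might one predict from the drawings alone? The forecaster reasoned that the unoccupied orbital of the alkyne would matter most and would be polarized toward C6. It reasoned that this orbital alone would pair O4 with C6 and C7 with C5. The forecaster judged that this electronic bias would be modest. The forecaster argued that C7 and C5 would have to converge in a tight transition structure on the substituted carbon at carbon path. It reasoned that only the compact oxygen would meet C5 on the substituted carbon at oxygen path. The forecaster expected that the substituted carbon at oxygen path would have the lower barrier, and it guessed a size for the gap.

Unless something else is named, barriers are counted from the separated molecules and given in electronic energy, in the gas phase, at ωB97M-V/def2-TZVP//B3LYP-D3(BJ)/def2-SVP. On the ordering of the two barriers, the blind forecast that the substituted carbon at oxygen path would have the lower barrier does not hold: the barrier in electronic energy above the separated molecules at ωB97M-V/def2-TZVP//B3LYP-D3(BJ)/def2-SVP in the gas phase on the substituted carbon at carbon path, 10.5 kcal/mol, is lower than that on the substituted carbon at oxygen path, 12.6 kcal/mol. The blind forecast of 1.5 kcal/mol for the gap by which the substituted carbon at oxygen path would lie below the other, both barriers taken in electronic energy above the separated molecules at ωB97M-V/def2-TZVP//B3LYP-D3(BJ)/def2-SVP in the gas phase, came out 3.6 kcal/mol too large.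

What remains is a plain comparison of the two saddle points. In the calculation, the barrier in electronic energy above the separated molecules at ωB97M-V/def2-TZVP//B3LYP-D3(BJ)/def2-SVP in the gas phase of the substituted carbon at carbon path lies 2.1 kcal/mol below that of the substituted carbon at oxygen path. The substituted carbon at carbon path is favoured over the substituted carbon at oxygen path, of the paths computed.

Have the two products anything to add? The reaction energy in electronic energy between the separate, relaxed molecules of the two sides at ωB97M-V/def2-TZVP//B3LYP-D3(BJ)/def2-SVP in the gas phase on the substituted carbon at oxygen path, -86.7 kcal/mol, is higher than that on the substituted carbon at carbon path, -88.9 kcal/mol.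

Next comes the question of what the two transition states look like, and that needs a yardstick. By bond order is meant the Wiberg bond order in the IAO basis, by charge the IAO charge, at B3LYP-D3(BJ)/def2-SVP. How far has each path come at its saddle point? The transition state is early in both paths. The two paths are about the same in the mean share of their change in bond order that the two forming bonds have made, the charge on C7 and the charge on O4, all at the transition state.

What, then, differs? A sceptic asks whether the change is evenly split between the two forming bonds. The synchronicity at the transition state of the substituted carbon at oxygen path, 0.88, is smaller than that at the transition state of the substituted carbon at carbon path, 0.99. The optimised saddle point of one path settles that question for its pair of bonds: O4-C6 and C7-C5 are about equally far along at the transition state of the substituted carbon at carbon path.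

Where does charge sit on the two former alkyne carbons? First come -0.19 e on C6 at the transition state of the substituted carbon at oxygen path and -0.06 e on C5. Beside them stand -0.15 e on C5 at the transition state of the substituted carbon at carbon path and -0.11 e on C6.

A sceptic also asks for a second method on the same geometries. The barrier in electronic energy above the separated molecules at B3LYP-D3(BJ)/def2-SVP in the gas phase on the substituted carbon at carbon path, 6.7 kcal/mol, is lower than that on the substituted carbon at oxygen path, 9.0 kcal/mol.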